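`C[Si](C)(C)C[CH2:1][C:3](=O)[CH:6]=[N+:2]=[N-:5]`

Start with what sits around the reacting atoms. C3 is a carbonyl carbon, and its two carbon neighbours are C1, a methylene, and C6, which carries one hydrogen and the diazo group. Beyond C1 comes a further methylene, and that one bears a trimethylsilyl group, so the silicon stands on the chain and on none of the reacting atoms. The whole step, with its labels: `C[Si](C)(C)C[CH2:1][C:3](=O)[CH:6]=[N+:2]=[N-:5]>>C[Si](C)(C)C[CH2:1][CH:6]=[C:3]=O.[N:2]#[N:5]`. The step drawn here, read from left to right, is a Wolff rearrangement.

The reactant is one neutral molecule, a diazoketone with no ring in it. At its diazo end, C6 is double-bonded to N2 and N2 is double-bonded to N5. N2 carries a formal plus charge and N5 a formal minus charge, and the two cancel. C3-C6 is drawn as a single bond, and C3 also carries its carbonyl oxygen.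

Two molecules stand on the right: a ketene and dinitrogen. Two bonds break. C6-N2 breaks, and this frees N2 and N5 from carbon as a separate neutral molecule, in which N2-N5 rises to a triple bond. C1-C3 breaks as well, and this parts the chain from the carbonyl carbon. One bond forms, C1-C6, and the chain now stands on C6, next to its hydrogen. C3-C6 rises to a double bond, and C3 ends up with two double bonds, one to C6 and one to oxygen, and no other substituent.

Both barriers are electronic energies in the gas phase, counted from the reactant at its lowest located minimum, on geometries from B3LYP-D3(BJ)/def2-SVP. -4.5 kcal/mol: by so much this step's barrier moves from M06-2X/def2-TZVP, 36.9 kcal/mol, to ωB97M-V/def2-TZVP, 32.4 kcal/mol. The 97 steps of its class computed alike show -4.0 kcal/mol in the median for that change, eight of ten between -4.3 kcal/mol and -3.7 kcal/mol: this step lies under the lower end of that span. The barrier at M06-2X/def2-TZVP with the class's median added came within 0.3 kcal/mol of the barrier at ωB97M-V/def2-TZVP in eight of ten or more of these steps: allow for as much on a next step of the class. On this step itself 36.9 kcal/mol with the median added gives 32.9 kcal/mol, 0.5 kcal/mol from the 32.4 kcal/mol at ωB97M-V/def2-TZVP: outside that allowance.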